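The reactant `O=[CH:1][C:4]1([CH:3]=O)CC1` is a three-membered carbon ring in which one ring carbon, C4, carries two aldehyde groups. C1 is the carbonyl carbon of one aldehyde group, with its own hydrogen and its own oxygen. C3 is the carbonyl carbon of the other, and the hydrogen on it is H3. The remaining two ring carbons are methylene groups and take no part.

The products are `O=[CH2:1]` and `O=[C:3]=[C:4]1CC1`. Reading one side against the other, H3 leaves C3 and ends up on C1, so C3-H3 breaks and C1-H3 forms. C1 also leaves the ring carbon, so C4-C1 breaks. What remains on C4 is C3 with its oxygen, and C3-C4 rises to a double bond. The atoms C1, H3, C3 and C4 make up the ring of four reacting atoms at the transition state.

Several things are open. How high is the climb? Where on the way does the top lie? Does the hydrogen pass from C3 to C1 while C1 departs from C4, or do these events come one after the other?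

Two conventions come in ahead of the numbers. For the energies, barriers are counted from the minimum at the reactant end of the path; unless something else is named they are given in electronic energy, in the gas phase, at B3LYP-D3(BJ)/def2-SVP. For the state of the bonds, by bond order is meant the Wiberg bond order in the IAO basis.

Where does H3 stand at the top of the path, and what holds C1 to C4 there? In the calculation, 37% into the stretch of the path in which the bonds change, the electronic energy at B3LYP-D3(BJ)/def2-SVP in the gas phase stands at 72.7 kcal/mol above the minimum at the reactant end of the path; C1-H3 is 1.27 Å long (bond order 0.66), C3-H3 is 1.88 Å long (0.15), C4-C1 is 1.60 Å long (0.81).

How high is that as a barrier? The path's own level has a barrier in electronic energy above the minimum at the reactant end of the path at B3LYP-D3(BJ)/def2-SVP in the gas phase that comes to 72.7 kcal/mol. A single-point energy on the same geometries leads to a barrier in electronic energy above the minimum at the reactant end of the path at ωB97M-V/def2-TZVP//B3LYP-D3(BJ)/def2-SVP in the gas phase that comes to 76.5 kcal/mol.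

Is the top of the path near one of its ends? Here judged by how far the bond changes have come, the transition state is central.

Beyond the top, the thing to look at is the link between C1 and the ring carbon, along with what is left between H3 and its old partner C3. 74% into the stretch of the path in which the bonds change, the electronic energy at B3LYP-D3(BJ)/def2-SVP in the gas phase stands at 54.5 kcal/mol above the minimum at the reactant end of the path; C1-H3 is 1.11 Å long (bond order 0.90), C3-H3 is 2.47 Å long (0.00), C4-C1 is 1.93 Å long (0.40).

What is the sequence of the three bond changes? For the carbon-carbon bond against the new bond to hydrogen, along the path C1-H3 changes before C4-C1. Against the old bond to hydrogen, along the path C4-C1 lags behind C3-H3.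

Does this sequence split the path into parts? On that count, the path has a single stage.

One question remains: how are the two bonds to H3 timed relative to each other? As the calculation has it, along the path C3-H3 and C1-H3 change together.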